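Question: how high is the barrier of this step, and what does that number change with?

The reaction as drawn is `COc1cccc[c:4]1/[CH:2]=[CH:3]/[C:7](=[OH+])[CH:8]=[CH2:1]>>COc1cccc[c:4]1[C@H:2]1[CH2:1][CH+:8][C:7](O)=[CH:3]1`. The formal positive charge stands on the oxygen of the protonated carbonyl at C7. C7 carries two arms: C8 with its methylene end C1, and C3 joined by a double bond to C2. C2 bears a benzene ring through C4, and that ring has a methoxy group on the carbon next to C4. As drawn, from left to right, this step is a Nazarov cyclisation. C1-C2 forms, C1-C8 drops to a single bond, C3-C2 drops to a single bond and C3-C7 rises to a double bond. The product carries a five-membered ring. In the drawn product a hydroxyl group stands on C7 and the positive charge on C8.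

How high is the climb to the saddle point, and how far does the figure move with the kind of energy, the level and the medium? Barriers are counted from the minimum at the reactant end of the path; unless something else is named they are given in electronic energy, in the gas phase, at ωB97M-V/def2-TZVP//B3LYP-D3(BJ)/def2-SVP. The saddle point then stands at a 22.0 kcal/mol barrier in electronic energy above the minimum at the reactant end of the path at ωB97M-V/def2-TZVP//B3LYP-D3(BJ)/def2-SVP in the gas phase. Zero-point energy is the next term, and with it the calculation arrives at a 21.0 kcal/mol barrier in electronic energy with zero-point energy above the minimum at the reactant end of the path at ωB97M-V/def2-TZVP//B3LYP-D3(BJ)/def2-SVP in the gas phase. The enthalpy step leads to a 20.4 kcal/mol barrier in enthalpy above the minimum at the reactant end of the path at ωB97M-V/def2-TZVP//B3LYP-D3(BJ)/def2-SVP in the gas phase. The free energy of activation is the difference in Gibbs free energy between the saddle point and the reactant minimum, the quantity that enters the rate constant of transition-state theory. Its harmonic value here is a 21.8 kcal/mol barrier in free energy (harmonic, 1 atm) above the minimum at the reactant end of the path at ωB97M-V/def2-TZVP//B3LYP-D3(BJ)/def2-SVP in the gas phase. With a different treatment of the low modes, the figure is a 21.7 kcal/mol barrier in free energy (low modes after Grimme, 1 atm) above the minimum at the reactant end of the path at ωB97M-V/def2-TZVP//B3LYP-D3(BJ)/def2-SVP in the gas phase. The standard state is the remaining term of this kind, and its change gives a 21.8 kcal/mol barrier in free energy (harmonic, 1 M) above the minimum at the reactant end of the path at ωB97M-V/def2-TZVP//B3LYP-D3(BJ)/def2-SVP in the gas phase for the harmonic treatment and a 21.7 kcal/mol barrier in free energy (low modes after Grimme, 1 M) above the minimum at the reactant end of the path at ωB97M-V/def2-TZVP//B3LYP-D3(BJ)/def2-SVP in the gas phase for the other one.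

The same geometries can also be taken to other levels. With the saddle point and the minima on both sides kept as optimised at B3LYP-D3(BJ)/def2-SVP, the barrier in electronic energy above the minimum at the reactant end of the path in the gas phase comes to 25.4 kcal/mol at B3LYP-D3(BJ)/def2-SVP, 22.8 kcal/mol at M06-2X/6-31G(d), 22.2 kcal/mol at ωB97X-D/6-311+G(d,p), 22.5 kcal/mol at ωB97X-D/def2-SVP and 22.0 kcal/mol at ωB97M-V/def2-TZVP. Set against the geometry's own level, in electronic energy in the gas phase, the change from B3LYP-D3(BJ)/def2-SVP to M06-2X/6-31G(d)//B3LYP-D3(BJ)/def2-SVP lowers the barrier, counted from the minimum at the reactant end of the path, by 2.6 kcal/mol. Beside it, in electronic energy in the gas phase, the change from B3LYP-D3(BJ)/def2-SVP to ωB97X-D/def2-SVP//B3LYP-D3(BJ)/def2-SVP lowers the barrier, counted from the minimum at the reactant end of the path, by 2.9 kcal/mol, and in electronic energy in the gas phase, the change from B3LYP-D3(BJ)/def2-SVP to ωB97X-D/6-311+G(d,p)//B3LYP-D3(BJ)/def2-SVP lowers the barrier, counted from the minimum at the reactant end of the path, by 3.2 kcal/mol.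

Two solvents enter at the end, each through two continuum models. For the one, going from the gas phase to a conductor-like polarizable continuum model of toluene at B3LYP-D3(BJ)/def2-SVP, in electronic energy, lowers the barrier, counted from the minimum at the reactant end of the path, by 1.7 kcal/mol, and going from the gas phase to the SMD (solvation model based on density) continuum model of toluene at B3LYP-D3(BJ)/def2-SVP, in electronic energy, lowers the barrier, counted from the minimum at the reactant end of the path, by 2.2 kcal/mol. For the other, going from the gas phase to a conductor-like polarizable continuum model of acetonitrile at B3LYP-D3(BJ)/def2-SVP, in electronic energy, lowers the barrier, counted from the minimum at the reactant end of the path, by 3.2 kcal/mol, and going from the gas phase to the SMD (solvation model based on density) continuum model of acetonitrile at B3LYP-D3(BJ)/def2-SVP, in electronic energy, lowers the barrier, counted from the minimum at the reactant end of the path, by 4.1 kcal/mol.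

Where does the step lead? The step shows a reaction energy of 14.1 kcal/mol in electronic energy between the minima at the two ends of the path at B3LYP-D3(BJ)/def2-SVP in the gas phase. It also has a reaction energy of 9.6 kcal/mol in electronic energy between the minima at the two ends of the path at ωB97M-V/def2-TZVP//B3LYP-D3(BJ)/def2-SVP in the gas phase.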